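Bonds to make and break in `c1c(cc2c(c1)O[C@@H](C(=C)C)C2)/[CH:11]=[N:5]/c1ccc(F)cc1.C1CC[C:7]([N:6]2[C@H]([C:2]([OH:3])=O)CCC2)=[CH:4]C1>>c1cc([NH:5][C@@H:11]([C@@H:4]2CCCC/[C:7]2=[N+:6]2/CCC[C@H]2[C:2](=O)[O-:3])c2ccc3c(C[C@@H](O3)C(C)=C)c2)ccc1F`: C11-C4 forms, N5-H3 forms, H3-O3 breaks. The change drawn is an addition of a proline enamine to an imine. Now the drawing, atom by atom. In the reactants H3 sits on O3 of the carboxylic acid, C4 is the six-membered ring carbon doubly bonded to C7, N6 belongs to the proline ring and carries C7, and C11 is doubly bonded to N5, which bears the fluorophenyl ring. In the product C7-C4 drops to a single bond, N6-C7 rises to a double bond, and C11-N5 becomes a single bond. The product carries a formal plus charge on N6 and a formal minus charge on O3.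

How high is the barrier of this step? What becomes of that number when the kind of energy changes? And what becomes of it when the zero changes?

For the numbers, gas-phase electronic energy is meant, counted from the separated molecules, where nothing else is named. Behind both energies and geometries stands a neural network potential named OrbMol v2. The step has to clear a 2.4 kcal/mol barrier, in electronic energy, above the separated molecules. The barrier rests on a single initial conformer.

Next, the kind of energy. The free energies here treat low modes after Grimme: each vibration's entropy lies between that of a harmonic oscillator and that of a free rotor, the softer the vibration the closer to the rotor, while zero-point energy and enthalpy stay harmonic. In free energy the step has to clear a 19.8 kcal/mol barrier, in free energy (low modes treated after Grimme, 298 K, 1 atm), above the separated molecules. The barrier measured from the isolated molecules goes up by 17.4 kcal/mol once free energy replaces electronic energy.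

Next, the zero. Two molecules on the left of the arrow offer two choices: the two molecules apart, or the two partners bound as a pair. The second zero gives a 16.6 kcal/mol barrier, in electronic energy, above the two partners' complex. The electronic barrier is 14.2 kcal/mol higher from the complex of both partners than from the separated molecules. In free energy, the second zero gives an 18.6 kcal/mol barrier, in free energy, above the complex of both partners.

Finally, where the step leads. The step has a reaction energy of -0.1 kcal/mol, in electronic energy, between the minima at either end (the zero here is the complex, not the separate molecules). The potential was fitted to ωB97M-V with def2-TZVPD. To match DFT on like steps, the energy of the saddle point was lowered by three tenths of a kcal/mol.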